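We begin at the reactant end of the path, where every bond stands as drawn on the left of the board: `O=[C:1]=[C:7](Cl)Cl.FC(F)(F)[C:4]#[CH:2]>>O=[C:1]1[C:7](Cl)(Cl)[C:4](C(F)(F)F)=[CH:2]1`. The step drawn here, read from left to right, is a [2+2] cycloaddition of a ketene with an alkyne to a cyclobutenone. Let us read the atoms off slowly. In the ketene, C1 carries the oxygen and is doubly bonded to C7, and C7 carries two chlorine atoms. In the alkyne, C2 is the terminal carbon with its hydrogen, C4 carries the trifluoromethyl group, and the two are joined by a triple bond.

Now the right-hand side. C7-C4 forms, and C1-C2 forms. C7-C1 drops to a single bond. C2-C4 is drawn there as a double bond, inside the ring. The drawn product holds a four-membered ring. Walking round it we meet C1, C2, C4 and C7, and then C1 again. C1 keeps its oxygen, C7 keeps both chlorines, C4 keeps the trifluoromethyl group and C2 keeps its hydrogen. So the carbon bearing the hydrogen ends up joined to the carbon bearing the oxygen, and the carbon bearing the trifluoromethyl group ends up joined to the carbon bearing the chlorines.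

Now the questions, each where the path reaches it. Where does the transition state lie? The transition state comes at 16% of the stretch of the path in which the bonds change. Heights come next, and we fix our convention for them: energies are given in electronic energy at B3LYP-D3(BJ)/def2-SVP in the gas phase, unless something else is named, and a barrier is counted from the complex of the two partners. How high is the transition state? The calculation gives a barrier in electronic energy above the complex of the two partners at B3LYP-D3(BJ)/def2-SVP in the gas phase that comes to 22.1 kcal/mol. Right beside it we write a barrier in electronic energy above the complex of the two partners at ωB97M-V/def2-TZVP//B3LYP-D3(BJ)/def2-SVP in the gas phase that comes to 28.2 kcal/mol.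

For the bonds themselves we fix one more convention: the bond orders are of Wiberg's kind, in the IAO basis. Our eyes go to the atom pairs C7 with C4 and C1 with C2. 25% into the stretch of the path in which the bonds change, the electronic energy at B3LYP-D3(BJ)/def2-SVP in the gas phase stands at 21.1 kcal/mol above the complex of the two partners; C7-C4 is 2.84 Å long (bond order 0.23), C1-C2 is 1.61 Å long (0.72). We keep watching the same pairs, C7 with C4 and C1 with C2, toward the right of the board. 99% into that stretch the energy stands at -17.6 kcal/mol; C7-C4 is 1.70 Å long (bond order 0.89), C1-C2 is 1.49 Å long (0.99). The point at 99% of that stretch is not the path's end: its energy stands 36.0 kcal/mol above the minimum at the product end of the path. The step comes out with a reaction energy of -53.6 kcal/mol in electronic energy between the minima at the two ends of the path at B3LYP-D3(BJ)/def2-SVP in the gas phase.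

Do the two new bonds change together, or one after the other? Along the path C7-C4 lags behind C1-C2.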